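`COC(=O)C[N+:7](=[CH2:8])[O-:9].O=C/[CH:6]=[CH:2]/C(F)(F)F`

Five atoms make up the ring in which the bonds change: C8, N7 and O9 from one partner, C2 and C6 from the other. The two partners and the product are written out with these labels in `COC(=O)C[N+:7](=[CH2:8])[O-:9].O=C/[CH:6]=[CH:2]/C(F)(F)F>>COC(=O)C[N:7]1[CH2:8][C@@H:2](C(F)(F)F)[C@H:6](C=O)[O:9]1`. As drawn, from left to right, this step is a 1,3-dipolar cycloaddition of a nitrone to an alkene.

In the left-hand partner, N7 carries a formal positive charge and O9 a formal negative charge. N7 is double-bonded to the methylene end C8, singly bonded to O9, and also bears a methylene link to the ester group. In the right-hand partner, C2 and C6 are joined by a double bond; C2 bears the trifluoromethyl group, C6 the formyl group, and the two groups stand trans across that double bond. The drawing pairs the ends: C8 meets C2, and O9 meets C6. Two bonds form, C8-C2 and O9-C6, and a five-membered ring closes. C8-N7 drops to a single bond, and so does C2-C6. Going round the product ring one passes N7, C8, C2, C6 and O9, with the ester side chain on N7, the trifluoromethyl group on C2 and the formyl group on C6. The formal charges on N7 and O9 are gone from the product.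

In the calculation the transition state is endo, with the formyl group as the reference group on the alkene, and s-cis, the oxygen of the carbonyl group on C6 lying on the same side of its bond to C6 as the double bond C2-C6.

In what comes, the level is B3LYP-D3(BJ)/def2-SVP in the gas phase, the energies are given in electronic energy and a barrier is counted from the complex of the two partners, unless something else is named. The charges are IAO charges and the bond orders are of Wiberg's kind, in the IAO basis.

Where on the path does the transition state lie? The transition state comes at 42% of the stretch of the path in which the bonds change. Four atoms deserve attention here: C8 and C2, O9 and C6. 42% of the way along the stretch of the path in which the bonds change, the electronic energy at B3LYP-D3(BJ)/def2-SVP in the gas phase lies 7.1 kcal/mol above the complex of the two partners; C8-C2 measures 2.05 Å (bond order 0.47), O9-C6 measures 2.27 Å (0.25). As the height of the step, the calculation gives a 7.1 kcal/mol barrier at B3LYP-D3(BJ)/def2-SVP in the gas phase, in electronic energy, above the complex of the two partners. Beside it stands an 11.1 kcal/mol barrier at ωB97M-V/def2-TZVP//B3LYP-D3(BJ)/def2-SVP in the gas phase, in electronic energy, above the complex of the two partners.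

Which of the two new bonds has come further at the transition state? At the transition state, C8-C2 is further along than O9-C6. And how far have the bond changes come there on average? Judged by how far the bond changes have come at the transition state, 35% on average (under 40% early, over 60% late), the transition state is early; the per cent of the stretch says where it lies on the way, which is another measure.

Do C8-C2 and O9-C6 change together or one after the other? Along the path C8-C2 changes before O9-C6. C8-C2 reaches half of its change at 43% of the stretch of the path in which the bonds change, and O9-C6 reaches half of its change at 69% of that stretch. In the calculation, along the path the bonds change in one stage.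

For the ring bonds C8-C2 and O9-C6, the path offers a further point on the product side of the transition state. 76% of the way along the stretch of the path in which the bonds change, the electronic energy at B3LYP-D3(BJ)/def2-SVP in the gas phase lies 2.5 kcal/mol below the complex of the two partners; C8-C2 measures 1.62 Å (bond order 0.87), O9-C6 measures 1.91 Å (0.57).

From the point at 76% of that stretch the energy has 18.8 kcal/mol yet to fall to the minimum at the product end of the path. For the step the calculation gives a reaction energy of -21.3 kcal/mol at B3LYP-D3(BJ)/def2-SVP in the gas phase, in electronic energy, between the minima at the two ends of the path.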